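`[CH:4]#[N+:8][O-:9].COC[CH:1]=[CH2:3]>>COC[C@@H:1]1[CH:4]=[N:8][O:9][CH2:3]1`

`C[C:4]#[N+:8][O-:9].COC[CH:1]=[CH2:3]>>COC[C@@H:1]1[C:4](C)=[N:8][O:9][CH2:3]1`

Read from left to right, both reactions drawn here are of one class: each is a 1,3-dipolar cycloaddition of a nitrile oxide to an alkene.

Same in both, the hydrogen member and the methyl member: the alkene partner, with its double bond between C1 and C3. C1 carries a methoxymethyl group and C3 is the bare methylene end. Same too is the reacting chain of the nitrile oxide, C4, N8, O9, drawn with a formal plus charge on N8 and a formal minus charge on O9. Two bonds form in each reaction: C4-C1 and O9-C3. No bond breaks outright. C1-C3 drops to a single bond, and C4-N8 goes from triple to double. The one change between the members: the hydrogen member has a hydrogen on C4, the methyl member a methyl group. So the varied group sits directly on an atom that gains a bond. Each product is an isoxazoline, a five-membered ring running O9, N8, C4, C1, C3, with the methoxymethyl group on C1.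

Either member's barrier starts from the separated molecules; which barrier is the lower is said only for gaps over 1.0 kcal/mol; each structure is optimised at B3LYP-D3(BJ)/def2-SVP, and the harmonic frequencies are computed on it at the same level; the numbers compared are barriers at B3LYP-D3(BJ)/def2-SVP in the gas phase; zero-point-corrected means that the zero-point energy of the harmonic vibrations is added to the electronic energy.

In electronic energy the barrier is 10.8 kcal/mol for the hydrogen member and 9.1 kcal/mol for the methyl member: the methyl member has the lower barrier, by 1.7 kcal/mol.

In the zero-point-corrected energy one finds a barrier of 12.5 kcal/mol for the hydrogen member and of 10.2 kcal/mol for the methyl member; the gap is 2.3 kcal/mol, and the lower barrier is the methyl member's.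

Between electronic energy and the zero-point-corrected energy the two barriers move by +1.7 kcal/mol (the hydrogen member) and +1.1 kcal/mol (the methyl member); the methyl member's barrier less the hydrogen member's makes a gap of -1.7 kcal/mol before the change and of -2.3 kcal/mol after, a move of 0.6 kcal/mol.

Over 781 counted pairs, made of 884 reactions of this class, the same change of the kind of energy moves a barrier by 0.8 kcal/mol in the median and a pair's gap by 0.2 kcal/mol, sizes without sign; eight of ten gaps move by 0.4 kcal/mol or less; among the 445 pairs with a called gap in electronic energy the order is the same in the zero-point-corrected energy for 422, the other way round for none and too close to call for 23; this pair is among those counted.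

Turning to a further pair of the class, carry the gap over from electronic energy to the zero-point-corrected energy unchanged and allow 0.4 kcal/mol, which covers eight cases of ten; the barriers themselves move at least twice as far: 0.8 kcal/mol in the median against 0.2 kcal/mol; these numbers leave aside how near the harmonic treatment comes to the truth.

This pair's gap moves by 0.6 kcal/mol, beyond the allowance of 0.4 kcal/mol; the pair's order holds: the methyl member has the lower barrier in electronic energy and in the zero-point-corrected energy.

How often such an estimate holds was counted on some computed cases of the class; for further cases it may hold less often.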